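How high is the barrier of this one step? I write it down: `O=C(O)c1ccccc1/N=C/C1=C2NC=C([C@](OCC(F)(F)F)([O-:4])[NH+:8]3CCCC3)C(=O)N2CCCC1.c1cc[nH:10][c:3](=[O:6])c1>>O=C(O)c1ccccc1/N=C/C1=C2NC=C([C@](OCC(F)(F)F)([OH:4])[N:8]3CCCC3)C(=O)N2CCCC1.c1cc[n:10][c:3]([OH:6])c1`. What happens here is a proton relay by way of 2-pyridone which converts a zwitterionic tetrahedral adduct into the neutral form.

I read the drawn structures. The substrate carries O4, with a formal negative charge, on a tetrahedral carbon. N8 sits on that same carbon, with a formal positive charge, and it holds H8. That carbon also bears the trifluoroethoxy group. N8 belongs to a five-membered ring. In the pyridone, C3 carries O6 and is bonded to N10, and N10 holds H10.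

Now I list the changes. Two bonds must form: O4-H10 and H8-O6. Two bonds must break: N8-H8 and N10-H10. O6-C3 becomes single.

That leaves open questions. How far has H8 moved off N8 at the saddle point? How far has H10 moved off N10? Which hydrogen has the shorter new bond?

I need yardsticks. For the two breaking bonds I take an N8-H8 distance of 1.04 Å at the start of the path and an N10-H10 distance of 1.04 Å at the start of the path. For the two forming bonds I take an O4-H10 distance of 0.99 Å at the path's end and an H8-O6 distance of 0.99 Å at the path's product end.

Now the saddle point. Which forming bond is the shorter one there? H8-O6 at the transition state, 1.28 Å, is longer than O4-H10, 1.20 Å. And which breaking bond has stretched the more? N8-H8 in the transition state, 1.23 Å, is shorter than N10-H10, 1.29 Å.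

Lengths are one measure, and I want a second one. For that, GFN2-xTB gave the Wiberg bond orders. The forming bonds show an O4-H10 bond order of 0.44 at the transition state and an H8-O6 bond order of 0.37. The breaking bonds show an N8-H8 bond order of 0.50 and an N10-H10 bond order of 0.43. The carbon-oxygen bond of the pyridone shows an O6-C3 bond order of 1.34.

I return to my opening question. For the energies, values are gas-phase electronic energy, measured from the starting minimum, unless said otherwise; in that minimum the molecules lie together as a single complex. Structures and energies were produced by OrbMol v2 (a neural network potential). This step has a barrier that comes to 7.7 kcal/mol. Where does the step finish? It closes with a reaction energy of -1.9 kcal/mol from one end of the path to the other, the products lying together as one complex. The path started from a single starting conformer. The potential aims to copy ωB97M-V in def2-TZVPD. The energy of the saddle point was lowered by three tenths of a kcal/mol, to agree with DFT on related steps.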